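`c1ccc([N-:3][N+:2]#[CH:1])cc1.CCO[C:4]#[CH:9]`

Reading the drawing: a phenyl group sits on N3, an ethoxy group sits on C4, and C1 and C9 carry one hydrogen each, in `c1ccc([N-:3][N+:2]#[CH:1])cc1.CCO[C:4]#[CH:9]>>CCO[c:4]1[n:3](-c2ccccc2)[n:2][cH:1][cH:9]1`. The step drawn here, read from left to right, is a 1,3-dipolar cycloaddition of a nitrile imine to an alkyne. The left side has two molecules. The nitrile imine `[CH:1]#[N+:2][N-:3]c1ccccc1` is an open chain through C1, N2 and N3, with C1-N2 drawn as a triple bond, a formal plus charge on N2 and a formal minus charge on N3. The alkyne `[CH:9]#[C:4]OCC` has its triple bond between C4 and C9, and C9 is the terminal carbon. The right side has one molecule, the neutral pyrazole `CCO[c:4]1[cH:9][cH:1][n:2][n:3]1-c1ccccc1`, with a five-membered ring of three carbons and two nitrogens. Two bonds are new on that side. C1-C9 forms between the carbon end of the nitrile imine and the terminal alkyne carbon. N3-C4 forms between the phenyl-bearing nitrogen and the ethoxy-bearing carbon, which puts those two groups on neighbouring ring atoms. The drawing has no bond that breaks outright. Written with alternating double bonds in the ring, C1-N2 drops from a triple to a double bond, and C9-C4 drops from a triple to a double bond. The formal charges on N2 and N3 are gone on the right.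

A single level serves throughout, B3LYP-D3(BJ)/def2-SVP in the gas phase, for geometries and harmonic frequencies too; both reaction energies are differences between the separate, relaxed molecules of the two sides, product side less reactant side; in this class two molecules become one; each species counts as an ideal gas at 1 atm, 298.15 K. A correction of +19.7 kcal/mol leads from this step's reaction energy of -114.6 kcal/mol in electronic energy to -94.9 kcal/mol in free energy. By itself the entropy term is +14.8 kcal/mol: of two molecules' translation and rotation only one molecule's is left in the product; zero-point energy and thermal enthalpy make up the other +4.9 kcal/mol of the correction. Across all classes, over 22,021 computed steps in which two molecules become one (none larger than 28 non-hydrogen atoms), the correction has a median of +18.1 kcal/mol, and four in five lie between +16.1 kcal/mol and +19.7 kcal/mol; for a step whose class is not counted, that gives: electronic reaction energy plus 18.1 kcal/mol, margin 2.0 kcal/mol. That margin comes from the classes counted, most of them cycloadditions, and does not hold for every class: many steps that join two molecules add only about 15 kcal/mol. Set apart as this class, 384 counted steps show a median correction of +20.0 kcal/mol, with +18.5 kcal/mol to +21.5 kcal/mol for four in five; the step told here stands inside that range. With the class known, add 20.0 kcal/mol to a further step's electronic reaction energy to get the one in free energy, with a margin of 1.5 kcal/mol (how far that range reaches from its median); the margins told here describe the correction's spread, not the reaction energy's accuracy. For this step the coarser estimate is -96.5 kcal/mol, the computed value -94.9 kcal/mol: 1.6 kcal/mol away, inside the coarser rule's margin of 2.0 kcal/mol. With the class's median instead, -114.6 kcal/mol plus 20.0 kcal/mol makes -94.6 kcal/mol, 0.3 kcal/mol away from the computed -94.9 kcal/mol, inside the class's margin of 1.5 kcal/mol; on this step the class's rule is the closer of the two.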